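Begin with what is drawn, and take nothing else for granted: `C/[N+:9]([CH2-:7])=[CH:3]/C.CC[C:4]#[C:5]C>>CC[C:4]1=[C:5](C)[C@@H:3](C)[N:9](C)[CH2:7]1`. On the left, N9 carries a methyl group and a formal positive charge. It stands between two carbons. C7 is a methylene end with a formal negative charge, and C3 bears one hydrogen and a methyl group and is joined to N9 by a double bond. In the alkyne, C4 carries an ethyl group and C5 a methyl group. Which bonds have to change? C3-C5 forms and C7-C4 forms, and these two close a ring of five atoms in the product: C3, C5, C4, C7 and N9. C3-N9 drops to a single bond, and C5-C4 is triple in the alkyne and double in the product.

The step drawn here, read from left to right, is a 1,3-dipolar cycloaddition of an azomethine ylide to an alkyne.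

The saddle point and the minima on both sides were optimised at B3LYP-D3(BJ)/def2-SVP in the gas phase, and at the saddle point the reacting atoms form a ring of five atoms. Every other level here is a single point on those geometries. The drawing leaves two things open. How high is the barrier of this step? And how far does that number differ from one level to another on the same geometries? Before any figure is trusted, its terms have to be known: unless the sentence names something else, read every energy as electronic energy at B3LYP-D3(BJ)/def2-SVP in the gas phase and every barrier as measured from the separated molecules.

Take the differences before the barriers. What does going to B3LYP/def2-SVP do to the barrier? From B3LYP-D3(BJ)/def2-SVP to B3LYP/def2-SVP//B3LYP-D3(BJ)/def2-SVP the barrier, counted from the separated molecules, rises by 8.9 kcal/mol; both barriers are in electronic energy in the gas phase. Now another basis set: what does going to B3LYP/6-31G(d) do? From B3LYP-D3(BJ)/def2-SVP to B3LYP/6-31G(d)//B3LYP-D3(BJ)/def2-SVP the barrier, counted from the separated molecules, rises by 7.2 kcal/mol (this shift includes the effect of dropping the dispersion correction); both barriers are in electronic energy in the gas phase. Then another functional and another basis set together: what does going to PBE0-D3(BJ)/def2-TZVP do? From B3LYP-D3(BJ)/def2-SVP to PBE0-D3(BJ)/def2-TZVP//B3LYP-D3(BJ)/def2-SVP the barrier, counted from the separated molecules, rises by 1.8 kcal/mol; both barriers are in electronic energy in the gas phase.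

A difference leaves the height itself unstated, so what are the barriers? The calculation starts from a barrier of 2.1 kcal/mol at B3LYP-D3(BJ)/def2-SVP in the gas phase, in electronic energy, above the separated molecules. Next in the same order stands a barrier of 11.0 kcal/mol at B3LYP/def2-SVP//B3LYP-D3(BJ)/def2-SVP in the gas phase, in electronic energy, above the separated molecules. After it comes a barrier of 9.3 kcal/mol at B3LYP/6-31G(d)//B3LYP-D3(BJ)/def2-SVP in the gas phase, in electronic energy, above the separated molecules. The remaining figure is a barrier of 3.9 kcal/mol at PBE0-D3(BJ)/def2-TZVP//B3LYP-D3(BJ)/def2-SVP in the gas phase, in electronic energy, above the separated molecules.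

One question remains, and it concerns the two ends of the step: what separates the starting molecules from the ring? The calculation assigns the step a reaction energy of -80.9 kcal/mol at B3LYP-D3(BJ)/def2-SVP in the gas phase, in electronic energy, between the separate, relaxed molecules of the two sides. Next in the same order stands a reaction energy of -72.4 kcal/mol at B3LYP/def2-SVP//B3LYP-D3(BJ)/def2-SVP in the gas phase, in electronic energy, between the separate, relaxed molecules of the two sides. After it comes a reaction energy of -76.0 kcal/mol at B3LYP/6-31G(d)//B3LYP-D3(BJ)/def2-SVP in the gas phase, in electronic energy, between the separate, relaxed molecules of the two sides. The remaining figure is a reaction energy of -84.1 kcal/mol at PBE0-D3(BJ)/def2-TZVP//B3LYP-D3(BJ)/def2-SVP in the gas phase, in electronic energy, between the separate, relaxed molecules of the two sides.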